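How high is the barrier when this ketene closes its chain into a ring?

Let us begin with the drawing and take it slowly: `COC(=O)c1ccc(/[C:1]([CH:3]=[CH2:8])=[CH:2]/[CH:4]=[C:7]=O)cc1>>COC(=O)c1ccc([C:1]2=[CH:3][CH2:8][C:7](=O)[CH:4]=[CH:2]2)cc1`. Walk along the chain from one end. C8 is a bare methylene end, doubly bonded to C3, and C3 carries one hydrogen. C3 is attached to C1, the branching atom of the chain. C1 bears the aryl ring, with the methyl ester group in the para position of that ring, and C1 is doubly bonded to C2. C2 carries one hydrogen and is joined to C4, which also carries one hydrogen. C4 is doubly bonded to C7, and C7 has the oxygen as its other partner, so C7 is the carbon of a ketene group. Around the double bond between C1 and C2, C3 and C4 stand on the same side and the aryl ring stands on the other, so the two ends of the chain, C8 and C7, belong to one side of that bond.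

Now compare the two sides of the arrow, atom by atom. Every hydrogen stays where it was: C8 is a methylene group in the product too, and C2, C3 and C4 keep one hydrogen each. Exactly one bond forms and none breaks. C7-C8 forms, and this closes a six-membered ring of C1, C3, C8, C7, C4 and C2. The rest is a reshuffling of the double bonds: C3-C8, C2-C1 and C7-C4 each drop to a single bond, while C1-C3 and C4-C2 each rise to a double bond. C7 keeps its oxygen, now as a ring carbonyl, and the aryl ring with its ester stays on C1, so the open chain has become a cyclohexadienone. What remains to ask is what the closure costs at its saddle point.

Each number in a solvent rests on single points at the gas-phase geometries, in electronic energy at B3LYP-D3(BJ)/def2-SVP, and is set against the gas phase; the barrier is counted from the minimum at the reactant end of the path; up to 0.5 kcal/mol counts as about the same. For this ring closure the calculation finds a barrier of 6.8 kcal/mol in the gas phase. The saddle point in question belongs to the closure at C7-C8, where the new bond forms. For acetonitrile, the conductor-like model lowers the barrier by 0.5 kcal/mol; SMD lowers it by 0.7 kcal/mol: the first counts as about the same as in the gas phase. For toluene, the conductor-like model lowers the barrier by 0.3 kcal/mol; SMD lowers it by 0.5 kcal/mol: both count as about the same as in the gas phase. Acetonitrile and toluene leave the barrier about where the other does, 0.2 kcal/mol apart, both in the conductor-like model. Charges are IAO charges. The labelled atoms are C1, C2, C3, C4, C7 and C8, the carbons of the chain that make up the ring of the product: C7-C8 forms, C4-C2 and C1-C3 each rise to a double bond, and C7-C4, C2-C1 and C3-C8 each drop to a single bond. Signs aside, the labelled atoms bear 0.11 e less charge at the transition state than at the reactant end of the path. Take 100 steps computed alike whose labelled atoms bear over 0.10 e less charge, signs aside, at the transition state: acetonitrile in the conductor-like model lowers the barrier in 31 of them, leaves it about the same in 35 and raises it in 34; this step is among the 35 with about the same barrier; in SMD acetonitrile lowers this step's barrier.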